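In the sulfoxide `[CH2:7]=[C:1]([CH2:3][S@@:9](C)=[O:8])c1ccc(C#N)cc1`, sulfur S9 carries a methyl group and the oxygen O8, and the methylene C3 links it to C1. C1 bears the cyanophenyl group and a double bond to the methylene end C7. The step as drawn is `C[S@:9]([CH2:3][C:1](c1ccc(C#N)cc1)=[CH2:7])=[O:8]>>C[S:9][O:8][CH2:7][C:1](c1ccc(C#N)cc1)=[CH2:3]`. As drawn, from left to right, this step is a [2,3]-sigmatropic rearrangement of an allylic sulfoxide or selenoxide (the Mislow-Evans type). The carbon-oxygen bond C7-O8 forms and C3-S9 breaks in the same step. C1-C3 rises to a double bond, C7-C1 drops to a single bond, and S9-O8 drops to a single bond. At the transition state the reacting atoms S9, O8, C7, C1 and C3 form a ring of five atoms.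

The forecaster reasoned that this ring creates no charges. It expected a mild electronic reorganisation. The cyanophenyl group should keep its conjugation throughout and should hardly move the barrier. The forecaster judged the breaking carbon-sulfur bond to be weak, and it expected that weakness to keep the barrier in check. The forecaster reasoned that the sulfur-oxygen bond of the sulfoxide would be strong. It thought the new oxygen-carbon bond would compensate only in part, so it expected the product to lie above the reactant.

Now the energies. Here the level is ωB97M-V/def2-TZVP//B3LYP-D3(BJ)/def2-SVP in the gas phase, energies are told in electronic energy and a barrier is measured from the reactant at its lowest located minimum, save where something else is named. The bare electronic energy gives a barrier that comes to 24.9 kcal/mol in electronic energy above the reactant at its lowest located minimum at ωB97M-V/def2-TZVP//B3LYP-D3(BJ)/def2-SVP in the gas phase. The blind forecast of 22.0 kcal/mol for the barrier in electronic energy above the reactant at its lowest located minimum at ωB97M-V/def2-TZVP//B3LYP-D3(BJ)/def2-SVP in the gas phase lies 2.9 kcal/mol under the calculated value.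

The other kinds of energy follow from that starting point. Including zero-point energy gives a barrier that comes to 24.0 kcal/mol in electronic energy with zero-point energy above the reactant at its lowest located minimum at ωB97M-V/def2-TZVP//B3LYP-D3(BJ)/def2-SVP in the gas phase. Enthalpy yields a barrier that comes to 23.7 kcal/mol in enthalpy above the reactant at its lowest located minimum at ωB97M-V/def2-TZVP//B3LYP-D3(BJ)/def2-SVP in the gas phase. The harmonic free energy supplies a barrier that comes to 24.6 kcal/mol in free energy (harmonic, 1 atm) above the reactant at its lowest located minimum at ωB97M-V/def2-TZVP//B3LYP-D3(BJ)/def2-SVP in the gas phase. Changing the standard state gives a barrier that comes to 24.6 kcal/mol in free energy (harmonic, 1 M) above the reactant at its lowest located minimum at ωB97M-V/def2-TZVP//B3LYP-D3(BJ)/def2-SVP in the gas phase. The treatment of low modes after Grimme gives each vibration an entropy between that of a harmonic oscillator and that of a free rotor, closer to the rotor the softer the vibration, while zero-point energy and enthalpy stay harmonic. Treating the low modes this way gives a barrier that comes to 24.2 kcal/mol in free energy (low modes after Grimme, 1 atm) above the reactant at its lowest located minimum at ωB97M-V/def2-TZVP//B3LYP-D3(BJ)/def2-SVP in the gas phase. A change of standard state here yields a barrier that comes to 24.2 kcal/mol in free energy (low modes after Grimme, 1 M) above the reactant at its lowest located minimum at ωB97M-V/def2-TZVP//B3LYP-D3(BJ)/def2-SVP in the gas phase.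

Last comes where the step leads. The step shows a 0.4 kcal/mol reaction energy in electronic energy between the minima at the two ends of the path at ωB97M-V/def2-TZVP//B3LYP-D3(BJ)/def2-SVP in the gas phase. The calculation also yields a -12.0 kcal/mol reaction energy in electronic energy between the minima at the two ends of the path at B3LYP-D3(BJ)/def2-SVP in the gas phase. The same step carries a 1.0 kcal/mol reaction energy in electronic energy between the reactant and the product, each at its lowest located minimum at ωB97M-V/def2-TZVP//B3LYP-D3(BJ)/def2-SVP in the gas phase. The blind forecast of 6.0 kcal/mol for the reaction energy in electronic energy between the reactant and the product, each at its lowest located minimum at ωB97M-V/def2-TZVP//B3LYP-D3(BJ)/def2-SVP in the gas phase lies 5.0 kcal/mol over the calculated value.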